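`C[C:6](C)=[N+:3]=[N-:1].C[C:9](CO)=[CH2:7]>>C[C:6]1(C)[N:3]=[N:1][C@@:9](C)(CO)[CH2:7]1`

`C[C:6](C)=[N+:3]=[N-:1].C[C:9](C)=[CH2:7]>>C[C:6]1(C)[N:3]=[N:1][C:9](C)(C)[CH2:7]1`

The pair shown is made of two reactions of a single class: each time, from left to right as drawn, a 1,3-dipolar cycloaddition of a diazo compound to an alkene.

One group is swapped between the two drawings: on C9, the hydroxymethyl member has a hydroxymethyl group where the methyl member has a methyl group. In each reaction the left-hand side is two molecules, the same diazo compound and an alkene. The diazo compound has two methyl groups on C6, with N3 and N1 attached in a chain, N3 carrying the plus charge and N1 the minus charge. The alkene has its double bond between the methylene end C7 and C9. The right-hand side is one molecule, a five-membered ring with a nitrogen-nitrogen double bond in it. The bond changes are the same for both members. C6-C7 forms and N1-C9 forms, and these two new bonds close the ring. C6-N3 drops to a single bond, C7-C9 drops to a single bond, and the two formal charges are gone. The changed group sits directly on C9, an atom whose bonds change: on the left-hand side C9 is an alkene carbon, and on the right-hand side it is a ring carbon bonded to N1 and C7. The oxygen of the hydroxymethyl group is two bonds from C9. C9 in the hydroxymethyl member's product is drawn as a stereocentre; in the methyl member's product it is not.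

Only the kind of energy changes; level and medium stay B3LYP-D3(BJ)/def2-SVP and the gas phase; one definition serves both members: right-hand side less left-hand side, taken between the separate, relaxed molecules of the two sides; structures are not part of the comparison: reactants and products are those of B3LYP-D3(BJ)/def2-SVP, and so are the harmonic frequencies; reaction energies are ranked with their signs, the more negative being the lower, and not ranked at 1.0 kcal/mol or less apart; free energy is meant at 298.15 K, with each molecule as an ideal gas at 1 atm; where two molecules become one, the free motion of two is traded for vibration in one, and the entropy so lost puts the reaction energy in free energy above the electronic one.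

In electronic energy, -39.3 kcal/mol is computed as the reaction energy of the hydroxymethyl member, -36.2 kcal/mol as that of the methyl member; the hydroxymethyl member's reaction energy is the lower of the two, by 3.1 kcal/mol.

Taken in free energy, the reaction energy is -20.3 kcal/mol in the hydroxymethyl member's case and -18.2 kcal/mol in the methyl member's: a difference of 2.1 kcal/mol, and the hydroxymethyl member lies lower.

The difference, the methyl member's reaction energy less the hydroxymethyl member's, is itself a reaction energy: that of a formal exchange, the methyl member's reaction run forwards and the hydroxymethyl member's run backwards.

The shifts from electronic energy to free energy are +19.0 kcal/mol (the hydroxymethyl member) and +18.0 kcal/mol (the methyl member): the difference goes from +3.1 kcal/mol to +2.1 kcal/mol, a change of 1.0 kcal/mol.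

In this class, where 134 pairs of 154 reactions are counted, the median sizes are 17.9 kcal/mol for the shift of a reaction energy and 0.4 kcal/mol for the change of a difference; in eight pairs out of ten the change stays at 0.8 kcal/mol or less; a lower member can be named in electronic energy in 94 pairs: in free energy the same member is lower in 83, the other in none, and the call is too close in 11; the pairs counted for the class include this pair.

In the case of one more pair from this class, carry the difference in electronic energy over unchanged; eight times out of ten the difference in free energy lies within 0.8 kcal/mol of that; of the 94 ranked pairs the ranking survives in 83; one reaction energy alone shifts by 17.9 kcal/mol in the median, at least double the 0.4 kcal/mol of a difference; the counts compare one setting with the other and give no verdict on the harmonic treatment.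

Carried over unchanged, this pair's difference would be off by 1.0 kcal/mol, outside the 0.8 kcal/mol allowed; and the hydroxymethyl member keeps the lower reaction energy from electronic energy to free energy.

How often such an estimate holds was counted on some computed cases of the class; for further cases it may hold less often.

B3LYP-D3(BJ)/def2-SVP puts the electronic reaction energies too high: on the same geometries ωB97M-V/def2-TZVP gives -45.9 kcal/mol for the hydroxymethyl member and -43.8 kcal/mol for the methyl member.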